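Which bonds change in the step `C/[N:1]=[N+:5](\C)[N-:3]C(=O)C(F)(F)F.CO[C:9](C)=[CH2:8]>>CO[C@@:9]1(C)[N:3](C(=O)C(F)(F)F)[N:5](C)[N:1](C)[CH2:8]1`, and what barrier does the step have?

As drawn, from left to right, this step is a 1,3-dipolar cycloaddition of an azimine to an alkene.

Two new bonds are needed: N1-C8 forms and N3-C9 forms. N1-N5 drops to a single bond, and C8-C9 drops to a single bond. Neither reactant contains a ring, and no bond to a substituent changes in the step.

The azimine `C/[N:1]=[N+:5](\C)[N-:3]C(=O)C(F)(F)F` is an open chain of three nitrogen atoms. N1 carries a methyl group and is doubly bonded to N5. N5 carries another methyl group and the formal positive charge, and a single bond joins it to N3. N3 carries the formal negative charge and a trifluoroacetyl group, whose carbonyl carbon is attached to N3 and to the trifluoromethyl group. The two ends of the chain, N1 and N3, are the reacting atoms of this partner.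

The alkene `[CH2:8]=[C:9](C)OC` has two different ends. C8 is a methylene end with two hydrogens. C9 carries a methoxy group and a methyl group, and it has no hydrogen. The labels pair the ends of the two partners: the methylene carbon C8 meets N1, the atom with the methyl group, and C9, the carbon with the methoxy group, meets N3, the atom with the trifluoroacetyl group.

The product `CO[C@:9]1(C)[CH2:8][N:1](C)[N:5](C)[N:3]1C(=O)C(F)(F)F` is a neutral five-membered ring of C9, N3, N5, N1 and C8, with its three nitrogen atoms in a row and both formal charges gone. C9 is now bonded to N3, to C8 and to its methoxy and methyl groups, and it is drawn as a stereocentre of one configuration.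

The geometries come from B3LYP-D3(BJ)/def2-SVP; the barriers, electronic energies in the gas phase, count from the separated molecules.

-0.9 kcal/mol: by so much this step's barrier moves from M06-2X/def2-TZVP, 13.9 kcal/mol, to ωB97M-V/def2-TZVP, 13.0 kcal/mol.

Eight of ten of the 162 steps of its class computed alike show a move between -1.4 kcal/mol and +0.2 kcal/mol, with a median of -0.6 kcal/mol: this step lies inside that span.

The barrier at M06-2X/def2-TZVP with the class's median added came within 0.8 kcal/mol of the barrier at ωB97M-V/def2-TZVP in eight of ten or more of these steps: allow for as much on a next step of the class.

This step's own sum, 13.3 kcal/mol, misses its barrier at ωB97M-V/def2-TZVP by 0.3 kcal/mol: within the allowance; with nothing added the two barriers lie 0.9 kcal/mol apart; this step is one of the 162 steps counted.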